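On seeing `O(c1c(cccc1)C(=O)/[CH:8]=[CH:3]/c1nc2c(cccc2)c(=O)[nH]1)C.[CH:1]1=[CH:2][CH:9]=[CH:5]C1>>c1c(OC)c(C(=O)[C@H:8]2[C@@H:5]3C[C@H:1]([C@@H:3]2c2[nH]c(c4ccccc4n2)=O)[CH:2]=[CH:9]3)ccc1` the forecaster thought that the alkene carried an acceptor at each end: the aryl ketone on C8 and the quinazolinone ring on C3. Read left to right, the step is a Diels-Alder reaction. The new bonds are C3-C1 and C8-C5. C8-C3, C1-C2 and C9-C5 drop to single bonds, and C2-C9 becomes a double bond.

The forecaster judged the ketone to be the stronger acceptor. It reasoned that the ketone would place the largest share of the low-lying empty orbital on C3, the carbon beta to it. The diene should therefore bond to C3 first, and C3-C1 should be the shorter of the new bonds at the transition state. The forecaster argued that the quinazolinone would pull the other way and make C8 somewhat electrophilic as well. It thought that the ortho-methoxy aryl group would donate into the carbonyl and slightly weaken the ketone's pull. The forecaster reasoned that the twist of this aryl group would discourage early bonding at C8. The forecaster expected a moderately asynchronous transition state and set a figure on each new bond, with C3-C1 short and C8-C5 long.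

For the barrier, the forecaster reasoned that cyclopentadiene would be a reactive diene and that two acceptors would lower the empty orbital of the alkene. Against that, it expected a cost from the substitution at both alkene carbons and from lost conjugation between the two pi systems. The forecaster reasoned that a count in electronic energy would carry no thermal or entropy penalty. It argued that dispersion contact in the compact transition state would lower the barrier noticeably. The forecaster concluded that the barrier would be positive and gave it a figure. Behind energies and coordinates stands the neural network potential OrbMol v2. The potential was fitted to ωB97M-V with def2-TZVPD. A small network taught on related steps at the potential's target DFT level corrected geometries and energies alike.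

Now the transition state as computed. The optimised structure has C3-C1 at 2.19 Å in the transition structure. The guess of 2.13 Å for C3-C1 is 0.06 Å shorter than the calculated value. Over at C8, the same structure has a C8-C5 length of 2.23 Å at the transition state. The forecast of 2.40 Å for C8-C5 is 0.17 Å longer than the calculated value. Side by side, C8-C5 at the saddle point, 2.23 Å, is longer than C3-C1, 2.19 Å. The product has a C3-C1 length of 1.57 Å in the path's last minimum and a C8-C5 distance of 1.57 Å at the end of the path.

A chemist also wants to see how the bonds look at the transition state. GFN2-xTB gave both the charges and the Wiberg bond orders. The two new bonds show a C3-C1 bond order of 0.32 in the transition state and a C8-C5 bond order of 0.30. The alkene part of the substrate has a C8-C3 bond order of 1.42. Inside the diene ring the calculation gives a C1-C2 bond order of 1.45, a C9-C5 bond order of 1.46 and a C2-C9 bond order of 1.41.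

That leaves the energies. Numbers mean gas-phase electronic energy, counted from the isolated molecules. The step as a whole carries a reaction energy of -31.7 kcal/mol, between the separated, relaxed molecules of both sides. For the climb to the transition state, the calculation arrives at a 7.8 kcal/mol barrier. The blind forecast of 9.0 kcal/mol for the barrier lies 1.2 kcal/mol over the calculated value. The barrier comes from one starting conformer. The carbonyl group on the alkene lies under the diene (endo), and the other approach is not told here.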